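`O=[C:4]=[C:2](Cl)Cl.CC(C)(c1ccoc1)[C:7]#[CH:6]>>CC(C)(c1ccoc1)[C:7]1=[CH:6][C:4](=O)[C:2]1(Cl)Cl`

`O=[C:4]=[C:2](Cl)Cl.CC(C)([Si](C)(C)C)[C:7]#[CH:6]>>CC(C)([Si](C)(C)C)[C:7]1=[CH:6][C:4](=O)[C:2]1(Cl)Cl`

The two reactions drawn here belong to one class: read from left to right, each is a [2+2] cycloaddition of a ketene with an alkyne to a cyclobutenone.

What stays the same in the 3-furyl member and the trimethylsilyl member is the ketene, dichloroketene, and the end of the alkyne that meets it. In the ketene, C2 carries two chlorines and is double-bonded to C4, and C4 is double-bonded to oxygen. The alkyne is terminal: C6 carries the hydrogen, and C7 carries a quaternary carbon with two methyl groups on it.

The bond changes as drawn are shared as well. C2-C7 forms and C4-C6 forms, so the carbon with the chlorines ends up on the inner alkyne carbon and the carbonyl carbon on the terminal one. No bond is drawn as breaking outright: C2-C4 drops to a single bond, and C6-C7, a triple bond in the alkyne, drops to a double bond.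

One group differs. On the quaternary carbon, the 3-furyl member has a furan ring, five atoms with one oxygen, joined through a ring carbon that is not next to that oxygen; the trimethylsilyl member has a silicon carrying three methyl groups, joined through the silicon. The quaternary carbon is next to C7 and takes part in no drawn bond change. The changed group hangs from it, two bonds away from C7 and three from C6.

Each product is a four-membered carbon ring. In that ring, C4 is a ketone carbon, C2 holds both chlorines, and C6-C7 is the double bond, with the hydrogen still on C6 and the quaternary carbon with the changed group still on C7.

Both kinds of energy rest on the geometries computed at B3LYP-D3(BJ)/def2-SVP, and the harmonic frequencies are computed there too; either member's barrier starts from the separated molecules; two barriers that lie 1.0 kcal/mol or less apart count as too close to call; the level B3LYP-D3(BJ)/def2-SVP and the gas phase apply to every barrier here; for the free energies every molecule counts as an ideal gas at 1 atm and 298.15 K; from two separated molecules a barrier in free energy also counts the free motion that is lost when the two move as one at the saddle point, which the electronic energy leaves out.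

The barriers in electronic energy are 6.3 kcal/mol for the 3-furyl member and 3.5 kcal/mol for the trimethylsilyl member; between the two lies a gap of 2.8 kcal/mol, the trimethylsilyl member being the lower.

In free energy, the 3-furyl member has a barrier of 19.2 kcal/mol and the trimethylsilyl member one of 15.0 kcal/mol, a gap of 4.2 kcal/mol with the trimethylsilyl member as the lower.

The change from electronic energy to free energy moves the 3-furyl member's barrier by +12.9 kcal/mol and the trimethylsilyl member's by +11.5 kcal/mol; the gap between the two, counted as the trimethylsilyl member's barrier less the 3-furyl member's, changes from -2.8 kcal/mol to -4.2 kcal/mol, by 1.4 kcal/mol.

Taking the counted pairs of the class together, 73 pairs of 68 reactions, the median size of a barrier's move is 11.6 kcal/mol, that of a gap's move 0.9 kcal/mol; 1.9 kcal/mol or less is the move of eight gaps in ten; taken over the 62 pairs whose gap is called in electronic energy: the same order in free energy in 56, the other order in none, too close to call in 6; this pair is one of those counted.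

With a further pair of the class in view, the gap in electronic energy stands for the gap in free energy, give or take 1.9 kcal/mol in eight cases of ten; against a gap's 0.9 kcal/mol, a barrier's own median move is 11.6 kcal/mol: twice as much or more; these numbers are on the change of the kind of energy alone, not on how true the harmonic treatment is.

Here the gap moves by 1.4 kcal/mol, which is within the allowance of 1.9 kcal/mol; the order of the two holds, with the trimethylsilyl member the lower in electronic energy as in free energy.

How often such an estimate holds was counted on some computed cases of the class; for further cases it may hold less often.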